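At the reactant end of the path stand two separate molecules, and the sceptic asks of each what it actually holds. The reaction as drawn is `CC(C)C[C:1]([C:3](C)=[O:8])=[C:7]=[O:10].C[C:5]#[CH:4]>>CC(C)C[c:1]1[c:3](C)[o:8][c:5](C)[cH:4][c:7]1=[O:10]`. In `CC(C)C[C:1]([C:3](C)=[O:8])=[C:7]=[O:10]`, C1 is bonded to a branched alkyl chain, to C3 and to C7. C3 carries a methyl group and a double bond to O8; C7 is the ketene carbon, with double bonds to C1 and O10. In `C[C:5]#[CH:4]`, a triple bond joins C5, which carries a methyl group, to C4, which carries hydrogen.

The step drawn here, read from left to right, is a [4+2] cycloaddition of an alpha-oxoketene with an alkyne to a 4H-pyran-4-one.

What must happen to these atoms? Two bonds form, O8-C5 and C7-C4: O8 joins the alkyne carbon that bears the methyl group, and C7 joins the one that bears hydrogen. In the product `C[c:5]1[cH:4][c:7](=[O:10])[c:1](CC(C)C)[c:3](C)[o:8]1`, O8 stands between C3 and C5, C4 stands next to C7, and O10 stays on C7. That product holds a six-membered ring. The drawing asks for further changes as well. C3-C1 rises to a double bond, O8-C3 drops to a single bond, C1-C7 drops to a single bond, and C4-C5 drops from a triple to a double bond.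

Any number deserves suspicion until its terms are plain. Bond orders are Wiberg bond orders in the IAO basis. Unless something else is named, an energy here is an electronic energy at B3LYP-D3(BJ)/def2-SVP in the gas phase, and a barrier is counted from the complex of the two partners.

Where does the transition state lie? The transition state lies at 31% of the stretch of the path in which the bonds change. Judged by how far the bond changes have come, the transition state is early. Which atoms test that claim? C7 with C4, and O8 with C5: 31% into the stretch of the path in which the bonds change, the electronic energy at B3LYP-D3(BJ)/def2-SVP in the gas phase stands at 19.8 kcal/mol above the complex of the two partners; O8-C5 is 2.34 Å long (bond order 0.11), C7-C4 is 1.98 Å long (0.39).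

How high is the barrier? The calculation gives a barrier in electronic energy above the complex of the two partners at B3LYP-D3(BJ)/def2-SVP in the gas phase that comes to 19.8 kcal/mol. Right beside it stands a barrier in electronic energy above the complex of the two partners at ωB97M-V/def2-TZVP//B3LYP-D3(BJ)/def2-SVP in the gas phase that comes to 25.6 kcal/mol.

Which of the two new bonds has come further at the transition state? C7-C4 is further along than O8-C5 at the transition state. And along the path, do the two bonds change together or one after the other? Along the path O8-C5 lags behind C7-C4. At what point is each of them half changed? C7-C4 is half changed at 39% of the stretch of the path in which the bonds change, and O8-C5 is half changed at 63% of that stretch.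

How do O8 and C5, and C7 and C4, stand further along? Look at the same two pairs again: 74% into the stretch of the path in which the bonds change, the electronic energy at B3LYP-D3(BJ)/def2-SVP in the gas phase stands at 10.1 kcal/mol below the complex of the two partners; O8-C5 is 1.82 Å long (bond order 0.70), C7-C4 is 1.54 Å long (0.95).

The point at 74% of that stretch is not the path's end: its energy stands 50.9 kcal/mol above the minimum at the product end of the path. The step comes with a reaction energy in electronic energy between the minima at the two ends of the path at B3LYP-D3(BJ)/def2-SVP in the gas phase that comes to -61.0 kcal/mol.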